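`C=C[N:3]=[N+:1]=[N-:9].CC/[CH:5]=[CH:4]/C=O`

The ring in which the bonds change has five atoms, N3, N1, N9, C5 and C4, and the reaction that builds it is `C=C[N:3]=[N+:1]=[N-:9].CC/[CH:5]=[CH:4]/C=O>>C=C[N:3]1[N:1]=[N:9][C@H:5](CC)[C@H:4]1C=O`. One molecule is vinyl azide: a chain of three nitrogen atoms, N3, N1 and N9, with a vinyl group on N3, a formal positive charge on N1 and a formal negative charge on N9. The other is an unsaturated aldehyde with the double bond C4-C5. C4 bears the aldehyde group and one hydrogen, C5 bears an ethyl group and one hydrogen, and the two groups stand on opposite sides of the double bond. At the transition state the carbonyl group on C4 is s-trans, with its oxygen on the side of its bond to C4 away from C4-C5. Two bonds form in the same step, N3-C4 and N9-C5, and these join the ends of the nitrogen chain to the two alkene carbons. N3-N1 drops to a single bond, and C4-C5 drops to a single bond. The new five-membered ring of the product has its double bond between N1 and N9, and C4 and C5 are now stereocentres.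

The numbers of 48 reactions of our own computing, each, as drawn, a 1,3-dipolar cycloaddition of an azide to an alkene, stand together on a card (a summary in numbers, counted over reactions of one class) of this reaction's class; these reactions all pair an azide with an (E)-1,2-disubstituted alkene. Electronic energies throughout, at ωB97M-V/def2-TZVP//B3LYP-D3(BJ)/def2-SVP in the gas phase; barriers are measured from the separated molecules. 16.8 kcal/mol is the card's median barrier, and 12.6 kcal/mol to 20.8 kcal/mol holds eight of ten of its barriers. For a member left out, the estimate by the others' median lies 2.6 kcal/mol from its calculated barrier on the mean; it comes within two kcal/mol for 46% of the members. The card's estimate for this reaction, made without it, comes to 16.8 kcal/mol. This reaction's own calculation finds a barrier of 20.7 kcal/mol. Among the card's barriers this one lies at the upper edge of the span that holds eight of ten, within 0.1 kcal/mol of that end. At 3.9 kcal/mol too low, the estimate's miss is larger than the card's mean error of 2.6 kcal/mol. At the saddle point, for N3-C4 eight of ten of the card's reactions have 2.03 Å to 2.16 Å, the card estimates 2.08 Å, and the calculation gives 2.15 Å; for N9-C5 eight of ten of the card's reactions have 2.05 Å to 2.26 Å, the card estimates 2.15 Å, and the calculation gives 2.05 Å. Of the two forming bonds the estimate makes N9-C5 the longer; in the calculation it is N3-C4: the wrong way round.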